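`C[C:4]1(C)[CH:3]=[CH:9][CH:8]=[C:5](c2ccccc2F)[S:2]1`

Two methyl groups sit on C4 and an ortho-fluorophenyl group sits on C5, and these two carbons are the ring neighbours of S2 in the reactant, `C[C:4]1(C)[CH:3]=[CH:9][CH:8]=[C:5](c2ccccc2F)[S:2]1`. Note to self on the ring: it has six atoms, running S2, C4, C3, C9, C8, C5 and back to S2. C4 is the one saturated ring carbon. C3, C9 and C8 carry one hydrogen each, with C3 next to C4 and C8 next to C5. The drawing puts the two ring double bonds at C3-C9 and C8-C5, and they are conjugated with each other. The molecule is neutral, with sulfur as the only heteroatom in the ring.

The ring opens when S2-C4 breaks. In the same step the double bonds move round the chain: S2-C5 rises to a double bond, C4-C3 rises to a double bond, and C9-C8 rises to a double bond, while C3-C9 drops to a single bond and C8-C5 drops to a single bond. Out comes `C[C:4](C)=[CH:3]/[CH:9]=[CH:8]\[C:5](c1ccccc1F)=[S:2]`, an open-chain thioketone. S2 is now a terminal thiocarbonyl sulfur on C5, C4 is now a doubly bonded chain end, and the new double bond at C9-C8 is cis.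

37 reactions that we have computed ourselves make up a card (a summary in numbers, counted over reactions of one class) of this reaction's class: each is, as drawn, a six-electron ring opening of a 2H-thiopyran, in which the bond from sulfur to the saturated ring carbon breaks, to an open-chain thiocarbonyl compound with a cis middle double bond; these reactions all start from 2,2-dimethyl-2H-thiopyran, a 2,2-dimethyl-2H-thiopyran with one further group at position 3, 4, 5 or 6, or a 2H-thiopyran whose only group stands at position 6. At ωB97M-V/def2-TZVP//B3LYP-D3(BJ)/def2-SVP in the gas phase, all energies are electronic; a barrier counts from the minimum at the reactant end of the path. On the card the middle eight tenths of the barriers run from 30.2 kcal/mol to 32.4 kcal/mol, around a median of 31.6 kcal/mol. How far the median of the others carries as an estimate, the members show: left out in turn and given it, they are missed by 1.2 kcal/mol on the mean; for 89% of them it lies within two kcal/mol. Estimated from the other members alone, this reaction's barrier is 31.5 kcal/mol. This reaction's barrier from the calculation itself is 32.3 kcal/mol. Held against the range that eight in ten of the card's barriers fill, this barrier lies at its upper edge, within 0.1 kcal/mol of that end. Estimate and calculation lie 0.8 kcal/mol apart, the estimate too low; on the mean the card errs by 1.2 kcal/mol, so this miss is the smaller. At the saddle point, for S2-C4 eight of ten of the card's reactions have 2.61 Å to 2.70 Å, the card estimates 2.65 Å, and the calculation gives 2.65 Å.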